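`[H]/N=C1\OC[C@]12[NH:7][CH2:3]2`

N7 and C3 sit side by side in a small ring on a spiro carbon: `[H]/N=C1\OC[C@]12[NH:7][CH2:3]2>>[H]/N=C1\OC[C@]12[NH2+:7][CH-:3]2`. The bonds that change in this step: a hydrogen-nitrogen bond forms and a carbon-hydrogen bond breaks; the members of its class, steps that start from one molecule, drawn from two public data sets and recomputed here, share this pattern. Of a structure only the changing bonds, and which of them have an atom in common, decide on membership; 9 non-hydrogen atoms is the largest member's size. The reactant is a spiro compound: a three-membered ring with one nitrogen and a four-membered ring with one oxygen share a single carbon. In the three-membered ring, N7 bears one hydrogen and is bonded to the spiro carbon and to C3. C3 is a methylene carbon, bonded to the spiro carbon and carrying H3 and a second hydrogen. The other two bonds of the spiro carbon lead into the four-membered ring. One goes to a methylene carbon bonded to the ring oxygen. The other goes to a ring carbon that is also bonded to that oxygen and has a double bond to an outside nitrogen bearing one hydrogen. That ring carbon stands two bonds from N7 and two from C3. In the step, C3-H3 breaks and N7-H3 forms, with H3 passing between two bonded neighbours. In the product, N7 bears two hydrogens and a formal positive charge, and C3 bears one hydrogen and a formal negative charge. Electronic energies in the gas phase, barriers from the minimum at the reactant end of the path; both levels on geometries from B3LYP-D3(BJ)/def2-SVP. This step's barrier is 67.5 kcal/mol at B3LYP/def2-SVP and 67.0 kcal/mol at B3LYP-D3(BJ)/def2-SVP: it moves by -0.5 kcal/mol. Eight of ten of the 223 steps of its class computed alike show a move between -0.6 kcal/mol and +0.2 kcal/mol, with a median of -0.2 kcal/mol: this step lies inside that span. The class's median move is small, -0.2 kcal/mol, so it is the allowance that counts; the barrier at B3LYP-D3(BJ)/def2-SVP of a next step computed alike is estimated by its barrier at B3LYP/def2-SVP with the class's median added, give or take 0.4 kcal/mol: eight of ten or more of the counted steps lay inside. If nothing is added, this step's barrier at B3LYP/def2-SVP is 0.5 kcal/mol off the one at B3LYP-D3(BJ)/def2-SVP; with the median added the sum reads 67.3 kcal/mol and misses by 0.3 kcal/mol: within the allowance. This step is one of the 223 steps counted.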